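Look at `N#C[c:3]1[cH:6][cH:1]o[cH:9]1.O=[N+]([O-])[CH:5]=[CH2:8]>>N#C[C:3]1=[CH:6][C@H:1]2O[C@@H:9]1[CH2:8][C@H:5]2[N+](=O)[O-]` and ask what sits on or next to the reacting atoms. You find a cyano group on C3, the ring neighbour of C9, and a nitro group on C5, while C8, the partner of C5, is a methylene end.

The step drawn here, read from left to right, is a Diels-Alder reaction.

What are the two molecules on the left? The ring molecule is a furan: oxygen links C1 and C9, and C6 stands between C1 and C3. The other is nitroethene, with C5 double-bonded to C8. And on the right? You have one molecule, a bicycle: a six-membered carbon ring running through C1, C6, C3, C9, C8 and C5, with the furan oxygen as a bridge across it.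

Which bonds are new? C1-C5 forms, and C9-C8 forms. Which are gone? None breaks outright. C5-C8 drops to a single bond, as do C1-C6 and C3-C9, and C6-C3 rises to a double bond. What do the new centres carry? C1, C5 and C9 are each drawn with a defined configuration. C5 is bonded to C1, C8, the nitro group and one hydrogen, and C8 is now a ring methylene between C5 and C9.

The geometries come from B3LYP-D3(BJ)/def2-SVP and stay the same at both levels; each reaction energy is taken between the separate, relaxed molecules of the two sides; the energies are electronic, in the gas phase.

This step's reaction energy is -12.3 kcal/mol at B3LYP-D3(BJ)/def2-SVP and -7.3 kcal/mol at B3LYP-D3(BJ)/def2-TZVP; that is a shift of +5.0 kcal/mol.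

Within the class, over 4,069 counted steps, the shift has its median at +7.6 kcal/mol; +5.0 kcal/mol to +8.9 kcal/mol holds eight of ten; among those counted, this step lies at the lower end of that span.

Given a further step of the class, its reaction energy at B3LYP-D3(BJ)/def2-SVP plus 7.6 kcal/mol stands for the one at B3LYP-D3(BJ)/def2-TZVP, give or take 2.6 kcal/mol (how far the span above reaches from its median); the margin tells how well the one level can stand in for the other in this class, not how accurate either is.

Applied to this step, the rule turns -12.3 kcal/mol into -4.7 kcal/mol (plus 7.6 kcal/mol), where B3LYP-D3(BJ)/def2-TZVP gives -7.3 kcal/mol, a gap of 2.6 kcal/mol, inside the margin.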